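What happens in this step, and how much does its barrier depend on the way it is calculated?

Let us begin with the groups on the reacting atoms, as the step is drawn: `[H]/N=[CH:3]/[N:1](C)/[N:7]=[N:5]\[H]>>[H]/N=[CH:3]/[N+:7](=[N:5]/[H])[N-:1]C`. The steps of its class are taken from two public data sets and computed anew: those in which the same pattern of bonds between the same elements forms, breaks and changes in order.

Now read the reactant atom by atom. N1 is a neutral nitrogen with three single bonds: one to a methyl group, one to C3 and one to N7. C3 carries one hydrogen and has a double bond to a nitrogen that bears a hydrogen of its own, so C3 is the carbon of an imine group. N7 has no substituent beyond its two neighbours in the chain: N1, and N5, to which it is joined by a double bond. N5 ends the chain and holds one hydrogen. The reactant is therefore an open chain of three nitrogens, N1, N7 and N5, with the methyl group and the imine group both on N1. It has no ring and no formal charge.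

What changes? N1-C3 breaks and C3-N7 forms, so the imine group leaves N1 and arrives on the neighbouring nitrogen. The methyl group stays on N1, and the hydrogen stays on N5. N1-N7 is drawn single on both sides of the reaction, and N7-N5 is drawn double on both sides. At the saddle point, N1, C3 and N7 form a ring of three atoms, and N7-N5 lies outside it.

What is new in the product is the bond from C3 to N7: N7 now bears the imine group and a positive formal charge, and N1, with its methyl group, bears a negative formal charge.

On geometries from B3LYP-D3(BJ)/def2-SVP throughout: electronic energies in the gas phase, with barriers from the minimum at the reactant end of the path. At M06-2X/def2-TZVP this step's barrier is 72.0 kcal/mol, at ωB97M-V/def2-TZVP 71.7 kcal/mol: a move by -0.3 kcal/mol. The class's own record, 59 steps computed alike: a median move of -0.1 kcal/mol, eight of ten from -1.8 kcal/mol to +0.6 kcal/mol: this step lies inside that span. Between M06-2X/def2-TZVP and ωB97M-V/def2-TZVP the class's median move is small, -0.1 kcal/mol: on a next step of this class computed alike it is the allowance that counts: 1.7 kcal/mol around the barrier at M06-2X/def2-TZVP with the median added, as in eight of ten or more of these steps. For this step the sum is 71.9 kcal/mol and the barrier at ωB97M-V/def2-TZVP 71.7 kcal/mol: 0.2 kcal/mol apart, within the allowance; without the median added the miss is 0.3 kcal/mol; this step is itself among the 59 steps counted.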